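Take this step, an aryl iodide meeting a copper bipyridine complex, and begin with its bonds: `FC(F)(F)C1=NN=C(c2cc[c:1]([I:4])cc2)/C1=C\c1ccco1.[Cu:3]<-1([N:2]2C(=O)CCC2)<-[n]2c(-c3[n]1cccc3)cccc2>>[Cu:3]<-1([N:2]2CCCC2=O)([c:1]2ccc(cc2)C2=NN=C(C(F)(F)F)/C2=C/c2ccco2)(<-[n]2c(cccc2)-c2[n]1cccc2)[I:4]`. In the drawing Cu3-C1 and Cu3-I4 form, and C1-I4 breaks. Now look at the partner that brings the iodine: I4 sits on C1 of a benzene ring, and the carbon para to C1 carries a five-membered ring with two adjacent nitrogens, a trifluoromethyl group and an exocyclic carbon-carbon double bond that leads to a furan. What sits on the metal? The ligands of Cu3 at the start include bipyridine and a deprotonated pyrrolidinone. At the start the two molecules lie together as a single complex. The neural network potential OrbMol v2 supplied energies and structures. At the start the aryl halide lies beside the complex and is not bound to Cu3, so the barrier holds its whole approach. The step is the cleavage of an aryl-halogen bond at a neutral copper complex, an oxidative addition. The complex was taken as a singlet throughout.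

The forecaster had the drawing, the kind of step, the method and a note on the starting form, and no number. The forecaster saw an electron-rich copper with a filled d shell, held by a neutral chelate and a strongly donating anionic amidate through N2, and reasoned that these donors pushed its filled orbitals up until it could feed charge into the antibonding orbital of C1-I4. Reaching the trivalent state still looked costly, the d electrons of copper being tightly held, and it pictured a real barrier and an uphill product, unlike the easy addition at heavier metals. The electron-poor trifluoromethylated ring para to C1 seemed to pull the aryl acceptor orbital down and trim the climb, while iodide counted as the weakest carbon-halogen partner and a soft ligand for the end. It judged that dispersion and halogen contact in the loosely stuck start added a little to the barrier, and that nothing around the molecule rewarded the charge separation of a polar saddle point. It pictured the end as a crowded copper centre with a strong Cu3-C1 bond and a long Cu3-I4 bond. The forecaster reasoned that an uphill, demanding step called for a fairly late saddle point, with Cu3-C1 well formed and C1-I4 well stretched.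

Now turn to the calculation. OrbMol v2 imitates ωB97M-V/def2-TZVPD; a small network taught at that level on similar steps corrected its electronic energies. Zero-point energy is left out of the electronic energies. How far up does the path go? The measure is gas-phase electronic energy, from the starting minimum, save where noted. The step takes a climb of 22.5 kcal/mol in electronic energy to the saddle point. One arrangement and conformer of the partners was followed, and a lower one may exist. The forecast of 24.0 kcal/mol for the barrier in electronic energy ended up 1.5 kcal/mol too high. And where does the path end? The second minimum sits 19.2 kcal/mol above the first in electronic energy. That end form then faces a return barrier of 3.3 kcal/mol in electronic energy. The guess of 7.0 kcal/mol for end minus start in electronic energy turned out 12.2 kcal/mol too low. The thermal terms come from the uncorrected potential. The step carries a free energy barrier of 21.8 kcal/mol at 298 K and one atmosphere (low modes treated after Grimme), and in free energy at 298 K the end lies at 17.7 kcal/mol against the start.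

What happens to the bond under attack? In the first minimum C1-I4 is 2.09 Å, at the transition state 2.54 Å, in the second minimum 3.04 Å. The guess for C1-I4 at the saddle point, 2.40 Å, came out 0.14 Å too short. And the new bonds? Cu3-C1 is 1.97 Å at the transition state and 1.90 Å in the second minimum. The guess for Cu3-C1 at the saddle, 2.00 Å, turned out 0.03 Å too long. Cu3-I4 is 2.48 Å both at the transition state and in the second minimum. What about the amidate? Cu3-N2 is 1.95 Å at the saddle point and 1.90 Å in the second minimum. And the shape around copper? The angle C1-Cu3-I4 moves from 68° in the transition structure to 87° in the second minimum, and the angle N2-Cu3-C1 passes from 91° at the transition state to 85° in the second minimum. At the end of this step one nitrogen of the chelating ligand is held only loosely by copper.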